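`CC[C:2]1=[CH:8][CH:6]=[CH:1]C1.O=C[C:5](Br)=[CH2:3]`

Six atoms carry every change here: C2, C8, C6 and C1 of the diene `CC[C:2]1=[CH:8][CH:6]=[CH:1]C1`, and C5 and C3 of its partner `[CH2:3]=[C:5](Br)C=O`. At the saddle point these reacting atoms form a ring of six, in the endo shape, with the aldehyde carbonyl group s-cis to the C3-C5 double bond. What can be read off the drawn structures? C2 bears the ethyl group, and C5 bears both the bromine and the aldehyde group. Two bonds form, C2-C3 and C1-C5. C2-C8 drops to a single bond, C6-C1 drops to a single bond and C3-C5 drops to a single bond, while C8-C6 rises to a double bond. The product `CC[C@@]12C=C[C@@H](C1)[C@](Br)(C=O)C2` is bicyclic.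

The saddle point and the minima on both sides were optimised at B3LYP-D3(BJ)/def2-SVP in the gas phase; every other level enters as a single point on those structures. A sceptic has to ask what a barrier is counted from and in which kind of energy, and the convention is this: barriers are counted from the separated molecules; unless something else is named they are given in electronic energy, in the gas phase, at B3LYP-D3(BJ)/def2-SVP.

Two things are open. How does the barrier of this one step differ once another level is put on the same structures? And what are the barriers themselves?

The shifts come ahead of the barriers, with the basis sets taken in turn. For the other small basis set, going from B3LYP-D3(BJ)/def2-SVP to B3LYP-D3(BJ)/6-31G(d)//B3LYP-D3(BJ)/def2-SVP, in electronic energy in the gas phase, moves the barrier, counted from the separated molecules, by 0.6 kcal/mol, which counts as about the same. With the triple-zeta basis, going from B3LYP-D3(BJ)/def2-SVP to B3LYP-D3(BJ)/def2-TZVP//B3LYP-D3(BJ)/def2-SVP, in electronic energy in the gas phase, raises the barrier, counted from the separated molecules, by 4.2 kcal/mol. What of a change in the functional as well? In that case, going from B3LYP-D3(BJ)/def2-SVP to M06-2X/6-31G(d)//B3LYP-D3(BJ)/def2-SVP, in electronic energy in the gas phase, raises the barrier, counted from the separated molecules, by 2.5 kcal/mol. For the remaining level, going from B3LYP-D3(BJ)/def2-SVP to ωB97X-D/def2-TZVP//B3LYP-D3(BJ)/def2-SVP, in electronic energy in the gas phase, raises the barrier, counted from the separated molecules, by 7.9 kcal/mol.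

Now the barriers, in the same order of levels. The geometry's own level yields a 4.6 kcal/mol barrier in electronic energy above the separated molecules at B3LYP-D3(BJ)/def2-SVP in the gas phase. Next stands a 4.0 kcal/mol barrier in electronic energy above the separated molecules at B3LYP-D3(BJ)/6-31G(d)//B3LYP-D3(BJ)/def2-SVP in the gas phase. The third entry is an 8.8 kcal/mol barrier in electronic energy above the separated molecules at B3LYP-D3(BJ)/def2-TZVP//B3LYP-D3(BJ)/def2-SVP in the gas phase. After it comes a 7.1 kcal/mol barrier in electronic energy above the separated molecules at M06-2X/6-31G(d)//B3LYP-D3(BJ)/def2-SVP in the gas phase. The series closes with a 12.5 kcal/mol barrier in electronic energy above the separated molecules at ωB97X-D/def2-TZVP//B3LYP-D3(BJ)/def2-SVP in the gas phase.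

What does the step release, level by level? The calculation finds a reaction energy of -28.9 kcal/mol in electronic energy between the separate, relaxed molecules of the two sides at B3LYP-D3(BJ)/def2-SVP in the gas phase. Beside it stands a reaction energy of -29.6 kcal/mol in electronic energy between the separate, relaxed molecules of the two sides at B3LYP-D3(BJ)/6-31G(d)//B3LYP-D3(BJ)/def2-SVP in the gas phase. Then comes a reaction energy of -22.1 kcal/mol in electronic energy between the separate, relaxed molecules of the two sides at B3LYP-D3(BJ)/def2-TZVP//B3LYP-D3(BJ)/def2-SVP in the gas phase. The fourth value is a reaction energy of -34.3 kcal/mol in electronic energy between the separate, relaxed molecules of the two sides at M06-2X/6-31G(d)//B3LYP-D3(BJ)/def2-SVP in the gas phase. The remaining entry is a reaction energy of -28.8 kcal/mol in electronic energy between the separate, relaxed molecules of the two sides at ωB97X-D/def2-TZVP//B3LYP-D3(BJ)/def2-SVP in the gas phase.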